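Which bonds have to be made and broken in `C/[CH:9]=[CH:2]/[CH2:8][O:7]/[CH:6]=[CH:3]/CC#N>>C[C@@H:9]([CH:2]=[CH2:8])[C@@H:3](CC#N)[CH:6]=[O:7]`? C3-C9 forms and O7-C8 breaks. That is one new carbon-carbon bond and one lost carbon-oxygen bond.

Which other bonds have to change? Read the chain from one end: C9 is bonded to C2, C2 to C8, C8 to O7, O7 to C6, and C6 to C3. In the reactant, C2-C9 and C3-C6 are the double bonds of this chain, and the remaining three links are single bonds. With C3 and C9 joined and O7 cut from C8, the valences leave one arrangement. C6-O7 rises to a double bond, C8-C2 rises to a double bond, C3-C6 drops to a single bond and C2-C9 drops to a single bond.

What do the two ends of the chain carry? C9 bears a methyl group. C3 bears a methylene group that holds the cyano group. Both double bonds of the reactant are drawn trans. The two substituted ends are the atoms that become joined.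

What does the product look like? O7 stays on C6, and these two atoms make up an aldehyde group on C3. C8, the methylene next to oxygen in the reactant, becomes the methylene end of a vinyl group on C9. C3 and C9 are now neighbouring stereocentres, each drawn with a defined configuration. No atom is gained or lost, and every hydrogen stays on its carbon. Neither the reactant nor the product holds a ring.

What shape do the reacting atoms take between these two structures? At the saddle point they form a ring of six atoms, in a chair.

How high is that saddle point?

Each number in a solvent rests on single points at the gas-phase geometries, in electronic energy at B3LYP-D3(BJ)/def2-SVP, and is set against the gas phase; the barrier is counted from the minimum at the reactant end of the path; up to 0.5 kcal/mol counts as about the same. The calculation gives a barrier of 26.1 kcal/mol in the gas phase. Acetonitrile lowers the barrier by 2.0 kcal/mol in the conductor-like model and lowers it by 1.4 kcal/mol in SMD. Toluene lowers the barrier by 1.0 kcal/mol in the conductor-like model and lowers it by 0.2 kcal/mol in SMD: the second counts as about the same as in the gas phase. In the conductor-like model the barrier comes out 1.0 kcal/mol lower in acetonitrile than in toluene.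

By charge is meant the IAO charge. The labelled atoms are those of the chain from C9 through C2, C8, O7 and C6 to C3 as drawn: C3-C9 forms, O7-C8 breaks, and C6-O7, C8-C2, C3-C6 and C2-C9 change their order. At the transition state the labelled atoms bear 0.15 e more charge, signs aside, than at the reactant end of the path. Of every 100 steps computed alike whose labelled atoms bear over 0.10 e more charge, signs aside, at the transition state, acetonitrile in the conductor-like model lowers the barrier in 64, leaves it about the same in 20 and raises it in 16: this step is one of the 64 with the lower barrier; in SMD acetonitrile lowers this step's barrier.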